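`Fc1cccc(-c2cc[n:1][c:5]([N:4]=[N+:3]=[N-:7])c2)c1`

Which bonds have to be made and which broken between N1 and N7, and what becomes of C5-N4 and N3-N7? A sceptic starts from the structures. Here is the step as drawn: `Fc1cccc(-c2cc[n:1][c:5]([N:4]=[N+:3]=[N-:7])c2)c1>>Fc1cccc(-c2cc[n:1]3[n:7][n:3][n:4][c:5]3c2)c1`.

The step drawn here, read from left to right, is an azide-tetrazole ring closure.

Read the left side atom by atom. N1 is the nitrogen of the six-membered ring, and C5 is one of its two ring neighbours. C5 also carries N4, the start of a chain of three nitrogens, N4, N3 and N7, with a formal positive charge on N3 and a formal negative charge on N7. A fluorinated benzene ring hangs on another carbon of the six-membered ring, and it appears unchanged on both sides of the drawing. On the left, N1 and N7 share no bond. On the right they do: N1-N7 forms, and that is the one new bond the drawing demands. Nothing has to be broken: N3 stays joined to N7, and C5 stays joined to N4. The product carries a new ring of five members, four nitrogens and one carbon, fused to the six-membered ring.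

What the drawing leaves open has to be asked plainly. How high is the barrier to closing this ring? Where on the path does the transition state lie? Is there a single climb, or a stop on the way? And what separates the two ends of the path in energy? A line drawing holds none of these, and each needs its own number.

Two conventions come ahead of any number. For energies, barriers are counted from the minimum at the reactant end of the path; unless something else is named they are given in electronic energy, in the gas phase, at B3LYP-D3(BJ)/def2-SVP. For bonds, the bond orders are of Wiberg's kind, in the IAO basis and the charges are IAO charges.

The pair to watch along the path is N1 and N7. 24% into the stretch of the path in which the bonds change, the electronic energy at B3LYP-D3(BJ)/def2-SVP in the gas phase stands at 18.5 kcal/mol above the minimum at the reactant end of the path; N1-N7 is 2.23 Å long (bond order 0.21).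

Next comes the summit: where does the transition state lie? The transition state lies at 48% of the stretch of the path in which the bonds change. The pair N1 and N7 is again what to look at there. 48% into the stretch of the path in which the bonds change, the electronic energy at B3LYP-D3(BJ)/def2-SVP in the gas phase stands at 20.6 kcal/mol above the minimum at the reactant end of the path; N1-N7 is 1.98 Å long (bond order 0.45).

How high is that summit, and what does a second evaluation say? The calculation gives a barrier of 20.6 kcal/mol in electronic energy above the minimum at the reactant end of the path at B3LYP-D3(BJ)/def2-SVP in the gas phase, and beside it stands a barrier of 20.2 kcal/mol in electronic energy above the minimum at the reactant end of the path at ωB97M-V/def2-TZVP//B3LYP-D3(BJ)/def2-SVP in the gas phase.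

A place in energy is one thing and the progress of the bonds another, and a careful reader asks for both. Judged by how far the bond changes have come, the transition state is early. And what of the new bond in particular? N1-N7 reaches half of its change at 60% of the stretch of the path in which the bonds change.

Is there a stop on the way? The path has a single stage.

One more point remains to be read, and the pair N1 and N7 is still what to look at. 100% into the stretch of the path in which the bonds change, the electronic energy at B3LYP-D3(BJ)/def2-SVP in the gas phase stands at 5.1 kcal/mol above the minimum at the reactant end of the path; N1-N7 is 1.42 Å long (bond order 1.11). At 100% of that stretch the path is not yet at its end: the energy there lies 3.6 kcal/mol above the minimum at the product end of the path. The step has a reaction energy of 1.5 kcal/mol in electronic energy between the minima at the two ends of the path at B3LYP-D3(BJ)/def2-SVP in the gas phase. B3LYP-D3(BJ)/def2-SVP puts this step's reaction energy too high: on the same geometries ωB97M-V/def2-TZVP gives -4.1 kcal/mol. In electronic energy the step is therefore downhill, not uphill.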